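Which bonds have to be made and changed in `[CH:5]#[N+:8][CH2-:1].CC[C:7]#[C:6]C>>CC[C:7]1=[C:6](C)[CH:5]=[N:8][CH2:1]1`, and how high is the barrier of this step?

Start with the bonds: C5-C6 and C1-C7 are the two that have to be made. The step drawn here, read from left to right, is a 1,3-dipolar cycloaddition of a nitrile ylide to an alkyne. None of the bonds breaks outright. C6-C7 stays in place, a triple bond in the alkyne and a double bond in the product.

Now take the two molecules in turn. The ylide `[CH:5]#[N+:8][CH2-:1]` is a chain of three heavy atoms. C5, at one end, bears one hydrogen and is joined by a triple bond to N8, the middle atom, which carries the formal positive charge. C1, at the other end, is a methylene carbon with two hydrogens, and it carries the formal negative charge. The two ends of this chain, C5 and C1, are the atoms that take on new partners, while N8 stays bonded to the same two carbons.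

The alkyne `C[C:6]#[C:7]CC` has its triple bond between C6 and C7, and neither of these carbons bears a hydrogen. C6 carries a methyl group and C7 carries an ethyl group. The two ends of the alkyne differ, and the labels say which way round it joins: C5 bonds to the methyl-bearing C6, and C1 bonds to the ethyl-bearing C7.

The product `CC[C:7]1=[C:6](C)[CH:5]=[N:8][CH2:1]1` holds a new five-membered ring made of C1, N8, C5, C6 and C7. The ring has a carbon-nitrogen double bond at C5, which keeps its hydrogen, and it carries no formal charges.

Barriers from the separated molecules, in electronic energy, in the gas phase, on geometries optimised at B3LYP-D3(BJ)/def2-SVP. Between B3LYP-D3(BJ)/def2-SVP and ωB97M-V/def2-TZVP this step's barrier moves by +2.4 kcal/mol: from 10.0 kcal/mol to 12.4 kcal/mol. That move has a median of +2.9 kcal/mol in its class (50 steps computed alike) and runs from +2.4 kcal/mol to +4.6 kcal/mol in eight of ten: this step lies at the lower edge of that span. Add the class's median to a barrier at B3LYP-D3(BJ)/def2-SVP: in eight of ten or more of these steps the sum lay within 1.7 kcal/mol of the barrier at ωB97M-V/def2-TZVP; on a next step of the class allow for as much. On this step itself 10.0 kcal/mol with the median added gives 12.9 kcal/mol, 0.5 kcal/mol from the 12.4 kcal/mol at ωB97M-V/def2-TZVP: within that allowance; with nothing added the two barriers lie 2.4 kcal/mol apart; this step is one of the 50 steps counted.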